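In `[C@H]1(c2ccccc2N(C1)CC(N(c1ccccc1)C)=O)[CH:7]=[O:6].C1(=C(C)N([C:2]S1)C)C.CO>>c1cc2[C@H](CN(c2cc1)CC(N(c1ccccc1)C)=O)[C@H:7]([c:2]1[n+](C)c(c(C)s1)C)[O-:6].CO`, C7 is an aldehyde carbon: it bears O6, one hydrogen and a ring carbon of a five-membered ring fused to a benzene ring. The nitrogen of that ring carries a methylene group joined to an amide carbonyl, and the amide nitrogen bears a methyl and a phenyl group. C2 is the carbene carbon of the trimethylthiazolylidene. Its neighbours in the five-membered ring are a sulfur atom and a methylated nitrogen atom, and the two remaining ring carbons each bear a methyl group. The methanol appears unchanged on both sides. The change drawn is an addition of an N-heterocyclic carbene to an aldehyde, with methanol beside the oxygen. Between the two sides, C7-C2 forms and C7-O6 turns into a single bond. In the product, O6 carries a negative formal charge and the ring nitrogen next to C2 a positive one.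

The forecaster judged the carbene a strong nucleophile and the unconjugated aldehyde fairly electrophilic. Its methyl groups should make the carbene slightly richer in electrons. The ring carbon on C7 should not block the approach. The main penalty was expected to be charge separation in the gas phase. The methanol should offset part of this penalty at O6. The forecaster judged the barrier to be mainly the electronic cost of reaching a polarised geometry. The forecaster reasoned that the product would not be strongly favoured. Charge would then have to build up substantially, so the forecaster expected a transition state that was not very early. The C7-C2 distance there should be clearly longer than the finished single bond.

The transition state has a C7-C2 distance of 2.09 Å at the transition state, set beside C7-C2 at 1.54 Å at the product end of the path. The blind guess of 2.00 Å for C7-C2 in the transition structure is 0.09 Å shorter than the calculated value. The bond orders are Wiberg values, computed with GFN2-xTB. The same structure carries C7-C2 with a bond order of 0.37 in the transition state and C7-O6 with a bond order of 1.58.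

For the barrier, the scale is gas-phase free energy (1 atm, 298 K, low modes treated after Grimme), from the minimum at the start of the path; at the reactant end the molecules lie together as one complex. Behind energies and geometries stands the neural network potential OrbMol v2. The potential aims to copy ωB97M-V with def2-TZVPD. Each electronic energy includes a correction from a small network trained on related steps at the potential's target DFT level. The calculation arrives at a barrier that comes to 7.0 kcal/mol. On the height of the step, the blind guess of 12.0 kcal/mol for the barrier lies 5.0 kcal/mol over the calculated value. This step has a -3.1 kcal/mol reaction energy from the first minimum to the last, the products staying together as one complex. The barrier is counted from a single arrangement and conformer of the partners, and a lower one is not ruled out. A hydrogen bond that is not drawn joins a hydroxyl hydrogen of the methanol to O6 at all three points. Thermal terms stem from the uncorrected potential.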